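What could the forecaster see? It saw the structures, the bonds that change, the level and the medium, and no number of the calculation. The reaction as drawn is `N(Cc1cccnc1[O-:2])(CCNc1[nH]c2c(n1)cccc2)CC.[CH3:5][Cl:6]>>c1cc(CN(CCNc2nc3c(cccc3)[nH]2)CC)c(nc1)[O:2][CH3:5].[Cl-:6]`. What happens here is a displacement of halide from an alkyl halide by an aryloxide. In the substrate O2 carries the formal negative charge, and C5 is the carbon of the chloromethane. Between the two sides, O2-C5 forms and C5-Cl6 breaks.

What has to be known about this step? The height of the barrier comes before anything else, and a forecast of it needs a judgment of the attacker. The forecaster pictured O2 attacking C5 from the side opposite Cl6. It reasoned that a methyl carbon would cost little in the approach. The forecaster judged O2 a weak attacker, since its charge would be spread over the ring and onto the ring nitrogen. It also thought the two acidic hydrogens of the chain could reach back to O2 and temper the anion further. The forecaster expected the electronic energy of the saddle point to sit only slightly above the separated partners. It reasoned that joining two molecules into one would add a free-energy cost on top. For the geometry, the forecaster pictured a fairly central transition state, perhaps slightly late for a weak attacker. It guessed a stretched C5-Cl6 and a partly formed O2-C5 to match.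

So how large is the barrier? Structures and energies were taken from a neural network potential, OrbMol v2. Barriers start from the isolated molecules, in gas-phase free energy (1 atm, 298 K, low modes after Grimme), unless said otherwise. For the step as drawn the calculation gives a barrier of 22.2 kcal/mol. The blind guess of 18.0 kcal/mol for the barrier proved 4.2 kcal/mol too low. The barrier belongs to a single initial conformer.

What of the two sides against each other? The computed balance is a reaction energy that comes to 12.9 kcal/mol between the separate, relaxed molecules of both sides.

Next, how far has each bond come at the transition state? GFN2-xTB gave charges and Wiberg bond orders. The optimised structure there carries an O2-C5 bond order of 0.37 at the transition state and a C5-Cl6 bond order of 0.51. Which way has charge moved between the partners? The substrate has given up charge at the transition state, and the chloromethane has taken up charge at the transition state.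

That leaves the distances, and each bond needs its own answer. For the forming bond the calculation yields O2-C5 of length 1.43 Å at the product end and O2-C5 at 2.02 Å at the saddle point. The forecast of 1.97 Å for O2-C5 proved 0.05 Å too short. For the breaking bond the computed structures show C5-Cl6 at 1.80 Å at the reactant end and C5-Cl6 at 2.21 Å in the transition state. The guess of 2.12 Å for C5-Cl6 was 0.09 Å too short. The potential approximates ωB97M-V with def2-TZVPD. The uphill reaction energy belongs to the gas phase, where nothing solvates the small halide ion; in a polar solvent such an alkylation as a rule runs downhill.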